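What sits at the reacting atoms? The step is drawn as `C[CH2:9][OH:8].COC(=O)c1ccc([CH:2]=[O:6])cc1>>C[CH:9]=[O:8].COC(=O)c1ccc([CH2:2][OH:6])cc1`. C9 carries a methyl group, H9 and the hydroxyl oxygen O8 with its H8. C2 is the aldehyde carbon, double-bonded to O6 and attached to a benzene ring that bears a methyl ester group in the para position.

The step drawn here, read from left to right, is an uncatalysed transfer of two hydrogens from an alcohol to a carbonyl group.

Which bonds must change? H9-C9 and O8-H8 break, while H9-C2 and H8-O6 form. C9-O8 rises to a double bond and C2-O6 drops to a single bond.

What could be said before any calculation? The forecaster pictured one cyclic arrangement in which H9 would move as a hydride and H8 as a proton. It reasoned that no catalyst would assist and that the arrangement would have to compress strongly. It argued that the transfer between two neutral carbons would suffer poor orbital overlap. The ester group was thought to make C2 slightly more electrophilic and to change the barrier by a small amount against the intrinsic cost. For the reaction energy, the forecaster reasoned that reducing the aromatic aldehyde would destroy its conjugation with the ring, and that the other carbonyl would have no such stabilisation to lose. It argued that this would make the step slightly uphill, and that the ester group would pull the energy back toward zero.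

So how high is the saddle point, and what exactly is being quoted? Unless the sentence names something else, read every energy as electronic energy at ωB97M-V/def2-TZVP on geometries from B3LYP-D3(BJ)/def2-SVP in the gas phase and every barrier as measured from the separated molecules. The calculation finds a 28.3 kcal/mol barrier above the separated molecules, in electronic energy at ωB97M-V/def2-TZVP//B3LYP-D3(BJ)/def2-SVP in the gas phase. The blind forecast of 40.0 kcal/mol for the barrier in electronic energy above the separated molecules at ωB97M-V/def2-TZVP//B3LYP-D3(BJ)/def2-SVP in the gas phase came out 11.7 kcal/mol too high.

From where else can the count begin? The two partners form a complex, and that start gives a 35.1 kcal/mol barrier above the complex of the two partners, in electronic energy at ωB97M-V/def2-TZVP//B3LYP-D3(BJ)/def2-SVP in the gas phase. How far apart do the two zeros lie? Counted from the complex of the two partners the barrier in electronic energy at B3LYP-D3(BJ)/def2-SVP in the gas phase is 11.7 kcal/mol higher than counted from the separated molecules. One caution: in a basis of this size each partner borrows the other's basis functions once the two are close, which lowers the complex and the transition state by a few kcal/mol against the separated molecules (basis-set superposition).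

How much hangs on the level of theory? One set of structures, the saddle point and the minima on both sides as optimised at B3LYP-D3(BJ)/def2-SVP, gives a barrier in electronic energy above the separated molecules in the gas phase of 20.1 kcal/mol at B3LYP-D3(BJ)/def2-SVP, 27.3 kcal/mol at M06-2X/6-311+G(d,p), 26.9 kcal/mol at M06-2X/def2-TZVP, 17.6 kcal/mol at PBE0-D3(BJ)/def2-SVP and 28.3 kcal/mol at ωB97M-V/def2-TZVP. Each shift can be checked against the level of the geometries. In electronic energy in the gas phase, the change from B3LYP-D3(BJ)/def2-SVP to M06-2X/6-311+G(d,p)//B3LYP-D3(BJ)/def2-SVP raises the barrier, counted from the separated molecules, by 7.2 kcal/mol. The other basis set can be checked in the same way: in electronic energy in the gas phase, the change from B3LYP-D3(BJ)/def2-SVP to M06-2X/def2-TZVP//B3LYP-D3(BJ)/def2-SVP raises the barrier, counted from the separated molecules, by 6.8 kcal/mol. The remaining functional goes the opposite way: in electronic energy in the gas phase, the change from B3LYP-D3(BJ)/def2-SVP to PBE0-D3(BJ)/def2-SVP//B3LYP-D3(BJ)/def2-SVP lowers the barrier, counted from the separated molecules, by 2.5 kcal/mol.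

What does a surrounding continuum do? Four models can be put to the question. The barrier, counted from the separated molecules, rises by 1.6 kcal/mol on the way from the gas phase into a conductor-like polarizable continuum model of acetonitrile, at B3LYP-D3(BJ)/def2-SVP, in electronic energy. Next, the barrier, counted from the separated molecules, moves by 0.7 kcal/mol on the way from the gas phase into the SMD (solvation model based on density) continuum model of acetonitrile, at B3LYP-D3(BJ)/def2-SVP, in electronic energy: the two values count as about the same. For the other solvent, the barrier, counted from the separated molecules, moves by 1.0 kcal/mol on the way from the gas phase into a conductor-like polarizable continuum model of toluene, at B3LYP-D3(BJ)/def2-SVP, in electronic energy: the two values count as about the same. Its second model remains: the barrier, counted from the separated molecules, moves by 0.7 kcal/mol on the way from the gas phase into the SMD (solvation model based on density) continuum model of toluene, at B3LYP-D3(BJ)/def2-SVP, in electronic energy: the two values count as about the same.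

Where does the step lead? The path has a reaction energy of -1.2 kcal/mol between the minima at the two ends of the path, in electronic energy at ωB97M-V/def2-TZVP//B3LYP-D3(BJ)/def2-SVP in the gas phase. The starting level has a reaction energy of 1.5 kcal/mol between the minima at the two ends of the path, in electronic energy at B3LYP-D3(BJ)/def2-SVP in the gas phase. The two sides show a reaction energy of 1.2 kcal/mol between the separate, relaxed molecules of the two sides, in electronic energy at ωB97M-V/def2-TZVP//B3LYP-D3(BJ)/def2-SVP in the gas phase. The blind forecast of 1.5 kcal/mol for the reaction energy in electronic energy between the separate, relaxed molecules of the two sides at ωB97M-V/def2-TZVP//B3LYP-D3(BJ)/def2-SVP in the gas phase came out 0.3 kcal/mol too high, which counts as a hit.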